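Two bonds have to be made in `CC(=O)/[CH:4]=[N+:8](/C)[O-:1].C[C:9]#[C:3]c1ccoc1>>CC(=O)[C@@H:4]1[N:8](C)[O:1][C:3](c2ccoc2)=[C:9]1C`: C4-C9 and O1-C3. No bond is drawn as broken outright. C4-N8, double on the left, drops to a single bond, and C9-C3, triple on the left, stands as a double bond on the right. N8-O1 is drawn single on both sides. The step drawn here, read from left to right, is a 1,3-dipolar cycloaddition of a nitrone to an alkyne.

The nitrone carries an acetyl group and a hydrogen on C4 and a methyl group on N8, which holds a formal positive charge beside the formal negative charge on O1. The alkyne carries a methyl group on C9 and a furan ring on C3. C4 meets the carbon with the methyl group, and O1 meets the carbon with the furan ring. The five atoms C4, N8, O1, C3 and C9 close a five-membered ring on the right, where no atom carries a formal charge. The acetyl group stays on C4, which is drawn as a stereocentre there.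

Three things are open: how high the barrier is, where the transition state lies, and how far the forming bonds have come there. Before the numbers, the conventions. The setting, unless another is named: electronic energy, B3LYP-D3(BJ)/def2-SVP, the gas phase, with a barrier measured from the complex of the two partners. In the same way, the bond orders are of Wiberg's kind, in the IAO basis.

The atoms to look at are C4 and C9, and O1 and C3. The point at 26% of the stretch of the path in which the bonds change has an electronic energy at B3LYP-D3(BJ)/def2-SVP in the gas phase of 15.5 kcal/mol above the complex of the two partners, with 2.40 Å for C4-C9 (bond order 0.15), 2.28 Å for O1-C3 (0.16).

How high is the barrier? The calculation finds a barrier of 18.2 kcal/mol in electronic energy above the complex of the two partners at B3LYP-D3(BJ)/def2-SVP in the gas phase. Beside it stands a barrier of 19.1 kcal/mol in electronic energy above the complex of the two partners at ωB97M-V/def2-TZVP//B3LYP-D3(BJ)/def2-SVP in the gas phase.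

Where does the transition state lie? The transition state is reached at 43% of the stretch of the path in which the bonds change.

How far have the two forming bonds come there? Early or late is judged here by the bond orders: on average the two forming bonds have come 33% of their way at the transition state (early under 40%, late over 60%), which makes it early; the place on the way, in per cent of the stretch, is a second measure. Along the path the bonds change in one stage. The reacting atoms form a ring of five atoms at the transition state, and its shape is s-trans: the oxygen of the carbonyl group on C4 lies on the side of its bond to C4 away from the double bond C4-N8.

What do C4-C9 and O1-C3 look like on the other side of the transition state? The point at 97% of the stretch of the path in which the bonds change has an electronic energy at B3LYP-D3(BJ)/def2-SVP in the gas phase of 20.9 kcal/mol below the complex of the two partners, with 1.56 Å for C4-C9 (bond order 0.93), 1.49 Å for O1-C3 (0.93). The path goes on beyond the point at 97% of that stretch: the energy there is still 13.9 kcal/mol above the minimum at the product end of the path. For the whole step the calculation gives a reaction energy of -34.8 kcal/mol in electronic energy between the minima at the two ends of the path at B3LYP-D3(BJ)/def2-SVP in the gas phase.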